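I take the forecaster's first look at the drawing: `C/[N:7]=[N+:9](\C)[N-:3]C(=O)C(F)(F)F.C1C[CH:8]=[CH:2]O1>>C[N:7]1[N:9](C)[N:3](C(=O)C(F)(F)F)[C@H:8]2CCO[C@@H:2]12`. The forecaster thought of N7, N9 and N3 as one dipole with its charge spread over the two end atoms. I check that against the drawing. N9 carries the formal plus and N3 the formal minus. The step drawn here, read from left to right, is a 1,3-dipolar cycloaddition of an azimine to an alkene. Partner A is `C/[N:7]=[N+:9](\C)[N-:3]C(=O)C(F)(F)F`, which bears N3, N7 and N9, and partner B is `[CH:8]1=[CH:2]OCC1`, which bears C2 and C8.

I read the changes off the structures and commit to them. N7-C2 forms. N3-C8 forms. That closes a ring of five atoms, holding N7, N9, N3, C8 and C2. N7-N9 drops to a single bond, and C2-C8 drops to a single bond. Now the groups. N3 bears the trifluoroacetyl group. N7 and N9 each bear a methyl group. C2 is bonded to the ring oxygen. C8 is bonded to C2 and to a ring carbon.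

The forecaster reasoned that the trifluoroacetyl group would pull electron density from N3 and make it the electrophilic end, which is probably mistaken: the group stabilises the negative charge on N3, and the electrophilic end is more likely N7. On its premise, the forecaster reasoned that N7, with only a methyl group, would stay the nucleophilic end, though that end is probably N3. The forecaster argued that the ring oxygen would donate into the double bond and make C8 the electron-rich carbon. It expected C2 to be the carbon that could bear positive character. In the forecaster's picture, N3 with C8 and N7 with C2 should then be the best orbital match. The forecaster expected N3-C8 to be the shorter of the two new bonds at the transition state. It expected N7-C2 to stay the longer one. The forecaster judged the barrier from the meeting of an activated, electron-poor dipole with an electron-rich alkene. It reasoned that two strong new bonds would form and release energy. It reasoned that the forming bonds would still be stretched relative to their final lengths. The forecaster concluded that the transition state would be central.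

Now the calculation. I begin with the geometry of the saddle point, which is endo: the rest of the alkene's ring points to the side of N9. The optimised structure has N7-C2 measuring 2.17 Å at the transition state. The forecast of 2.35 Å for N7-C2 was 0.18 Å too long. I move to the other new bond. The saddle point has N3-C8 measuring 2.15 Å. The forecast of 2.05 Å for N3-C8 was 0.10 Å too short, which counts as a hit. For scale, I look at the other end. The path closes with N7-C2 measuring 1.44 Å at the product end of the path and N3-C8 measuring 1.48 Å.

Energy comes next. Energies are given in electronic energy at ωB97M-V/def2-TZVP//B3LYP-D3(BJ)/def2-SVP in the gas phase, unless something else is named, and a barrier is counted from the separated molecules. I start with the cost of bringing each partner into its shape at the saddle point. The electronic distortion energy of partner A at B3LYP-D3(BJ)/def2-SVP in the gas phase, 14.7 kcal/mol, is larger than that of partner B, 7.7 kcal/mol. Against that stands an electronic interaction energy of -19.3 kcal/mol between the two distorted partners at the transition state at B3LYP-D3(BJ)/def2-SVP in the gas phase. The 14.7 kcal/mol of electronic energy to distort partner A, the 7.7 kcal/mol of electronic energy to distort partner B and the electronic interaction energy of -19.3 kcal/mol between them add up to the barrier of 3.1 kcal/mol in electronic energy above the separated molecules at B3LYP-D3(BJ)/def2-SVP in the gas phase. One barrier remains to be read. The calculation arrives at a barrier of 12.4 kcal/mol in electronic energy above the separated molecules at ωB97M-V/def2-TZVP//B3LYP-D3(BJ)/def2-SVP in the gas phase. The blind forecast of 13.5 kcal/mol for the barrier in electronic energy above the separated molecules at ωB97M-V/def2-TZVP//B3LYP-D3(BJ)/def2-SVP in the gas phase was 1.1 kcal/mol too high, which counts as a hit. And the whole step? It comes with a reaction energy in electronic energy between the separate, relaxed molecules of the two sides at ωB97M-V/def2-TZVP//B3LYP-D3(BJ)/def2-SVP in the gas phase that comes to -47.5 kcal/mol.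

I return to the bonds. By bond order is meant the Wiberg bond order in the IAO basis, by charge the IAO charge, at B3LYP-D3(BJ)/def2-SVP. At the saddle point I read an N7-C2 bond order of 0.34 at the transition state and an N3-C8 bond order of 0.34. Among the old bonds I find an N7-N9 bond order of 1.29, a C2-C8 bond order of 1.43 and an N9-N3 bond order of 1.18. I check two atoms of the new N3-C8 bond next. For N3 I pair a charge of -0.33 e on N3 at the reactant end of the path with a charge of -0.25 e on N3 at the transition state. For C8 I pair a charge of -0.21 e on C8 at the reactant end of the path with a charge of -0.14 e on C8 at the transition state.

What does the motion over the saddle point look like? The structure has a single imaginary frequency of 350i cm-1. N7-C2 makes up 52% of the stretching of the two forming bonds in the imaginary mode. N3-C8 makes up 48% of the stretching of the two forming bonds in the imaginary mode. The path has a single stage. I turn to how far each new bond has come. N7-C2 stands at 33% of its change in bond order at the transition state. N3-C8 stands at 36% of its change in bond order. At the transition state, N3-C8 and N7-C2 are about equally far along. The two forming bonds have made 34% of their change in bond order on average at the transition state. The blind forecast that the transition state would be central does not hold: this is an early transition state.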